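`C[CH2:4][NH:5][C:1](N)=[C:6](O)O`

I begin with the ring. Four atoms carry the change: C4, N5, C1 and C6. I write the step out as `C[CH2:4][NH:5][C:1](N)=[C:6](O)O>>[H]/[N:5]=[C:1](\N)[C:6](O)(O)[CH2:4]C` and read it atom by atom.

In the reactant, C4 is the methylene carbon of an ethyl group, and it is bonded to N5. N5 bears one hydrogen and is bonded to C1. C1 also bears an amino group and is drawn with a double bond to C6. C6 bears two hydroxyl groups.

In the product, C4 is bonded to C6. The ethyl group has changed its partner. I commit to the bond list. C4-C6 forms. C4-N5 breaks. N5-C1 rises to a double bond. C6-C1 drops to a single bond. N5 keeps its hydrogen, and both hydroxyl groups stay on C6. One molecule on each side.

Now the saddle point. How long are the two bonds to C4 there? The calculation gives lengths of 2.47 Å for C4-C6 and 2.09 Å for C4-N5 at the transition state.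

Lengths of two different kinds of bond are awkward to set side by side. I turn to bond orders, and I fix their meaning: charges are IAO charges and bond orders are Wiberg bond orders in the IAO basis, at B3LYP-D3(BJ)/def2-SVP on the data set's geometries. The calculation gives a C4-C6 bond order of 0.36 at the transition state and a C4-N5 bond order of 0.44. Which of the two has made the larger share of its change? On that question, at the transition state, C4-C6 is less advanced than C4-N5. In shares, C4-C6 stands at 36% of its change in bond order at the transition state, and C4-N5 stands at 57% of its change in bond order.

What about the other two ring bonds? The calculation finds an N5-C1 bond order of 1.52 and a C6-C1 bond order of 1.12.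

Does the saddle point look like one side or the other? As the calculation has it, the two forming and breaking bonds have made 47% of their change in bond order on average, and the transition state is central.

Does the ethyl carbon carry charge while it sits between its two partners? The calculation puts a charge of -0.15 e on C4 at the transition state, beside a charge of -0.44 e on N5 and a charge of 0.16 e on C6.

Now the energies, and I state the convention once: the level is B3LYP-D3/TZVP in the gas phase and the energies are given in electronic energy, unless something else is named; a barrier is counted from the reactant as the data set optimised it on its own. The RGD1 data set gives the energies, at B3LYP-D3/TZVP; ours, on the set's geometries, are the bond orders and charges, at B3LYP-D3(BJ)/def2-SVP; the set assigned the saddle point to this reaction with a trained classifier, and it reports no path followed from it at a DFT level.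

How high is the climb? The calculation gives a 79.6 kcal/mol barrier in electronic energy at B3LYP-D3/TZVP in the gas phase (above the reactant as the data set optimised it on its own).

How do the two sides compare? The calculation gives a reaction energy of -22.0 kcal/mol in electronic energy at B3LYP-D3/TZVP in the gas phase (between the molecules of the two sides, each as the data set optimised it on its own).

And the way back? For that direction the calculation gives a 101.6 kcal/mol reverse barrier in electronic energy at B3LYP-D3/TZVP in the gas phase (above the product as the data set optimised it on its own).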